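`[H]/N=[CH:1]\[CH3:9].C[C:8](C)=[CH2:2]`

Notes to self on a double hydrogen transfer. The ring to keep in mind at the saddle point has six reacting atoms: C1, H1, C8, C2, H9 and C9. Every bond that changes lies on that ring.

The whole step is `[H]/N=[CH:1]\[CH3:9].C[C:8](C)=[CH2:2]>>N=[C:1]=[CH2:9].C[CH:8](C)[CH3:2]`. The hydrogen giver is `[H]/N=[CH:1]\[CH3:9]`, the taker is `C[C:8](C)=[CH2:2]`. In the imine, C1 carries H1 and is bonded to C9, the methyl carbon that holds H9. In the alkene, C8 bears the two methyl groups and C2 is the methylene end. Reading the drawn structures: C1-H1 breaks and C9-H9 breaks, while C8-H1 forms and C2-H9 forms. Two bonds to hydrogen are given up and two are made. C9-C1 rises to a double bond, which leaves `C=C=N`, and C8-C2 drops to a single bond, which leaves `CC(C)C`.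

The saddle point and the minima on both sides were optimised at B3LYP-D3(BJ)/def2-SVP in the gas phase. Each of the other levels is a single point on those structures.

Questions I want answered before quoting any number for this step. How high is the barrier at the level of the geometries? What does each of the other levels give for the same saddle point? By how much does each differ from the level of the geometries, and in which direction? How does the reaction energy come out from level to level?

Convention for these notes: what follows is electronic energy at B3LYP-D3(BJ)/def2-SVP in the gas phase wherever nothing else is named, with each barrier counted from the separated molecules.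

Barriers, taken one level after another: keeping the structures of the saddle point and of the minima on both sides as B3LYP-D3(BJ)/def2-SVP gave them, the barrier in electronic energy above the separated molecules in the gas phase is 54.4 kcal/mol at B3LYP-D3(BJ)/def2-SVP, 59.8 kcal/mol at B3LYP/def2-SVP, 63.5 kcal/mol at M06-2X/def2-TZVP and 63.8 kcal/mol at ωB97M-V/def2-TZVP.

Now the reaction energies, same order of levels. At the level of the geometries the calculation finds a reaction energy in electronic energy between the separate, relaxed molecules of the two sides at B3LYP-D3(BJ)/def2-SVP in the gas phase that comes to 4.5 kcal/mol. Next stands a reaction energy in electronic energy between the separate, relaxed molecules of the two sides at B3LYP/def2-SVP//B3LYP-D3(BJ)/def2-SVP in the gas phase that comes to 4.6 kcal/mol. The third level has a reaction energy in electronic energy between the separate, relaxed molecules of the two sides at M06-2X/def2-TZVP//B3LYP-D3(BJ)/def2-SVP in the gas phase that comes to 4.0 kcal/mol. The fourth yields a reaction energy in electronic energy between the separate, relaxed molecules of the two sides at ωB97M-V/def2-TZVP//B3LYP-D3(BJ)/def2-SVP in the gas phase that comes to 4.8 kcal/mol.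

Then the shifts of the barrier against the level of the geometries, again in that order. In electronic energy in the gas phase, the change from B3LYP-D3(BJ)/def2-SVP to B3LYP/def2-SVP//B3LYP-D3(BJ)/def2-SVP raises the barrier, counted from the separated molecules, by 5.4 kcal/mol. In electronic energy in the gas phase, the change from B3LYP-D3(BJ)/def2-SVP to M06-2X/def2-TZVP//B3LYP-D3(BJ)/def2-SVP raises the barrier, counted from the separated molecules, by 9.0 kcal/mol. In electronic energy in the gas phase, the change from B3LYP-D3(BJ)/def2-SVP to ωB97M-V/def2-TZVP//B3LYP-D3(BJ)/def2-SVP raises the barrier, counted from the separated molecules, by 9.4 kcal/mol.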